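Read off the structures of `C=[C:3]1[O:4][C:9](=O)[C@:1]1(C)c1ccccn1>>C=[C:3]=[O:4].C[C:1](c1ccccn1)=[C:9]=O`, the groups at the reacting atoms are these: C1 carries a methyl group and a pyridine ring, attached through the ring carbon next to the pyridine nitrogen; C3 carries an exocyclic methylene; C9 carries a carbonyl oxygen. The step drawn here, read from left to right, is a [2+2] cycloreversion of a 4-alkylidene beta-lactone to two ketenes. The reactant `C=[C:3]1[O:4][C:9](=O)[C@:1]1(C)c1ccccn1` holds a four-membered ring of the atoms C1, C3, O4 and C9. O4 is the ring oxygen and links C3 to C9. C1 is a quaternary carbon and, as drawn, a stereocentre: its four neighbours are the methyl carbon, the pyridine carbon, C3 and C9. Neither C1 nor C3 bears a hydrogen. Two ring bonds break, C1-C3 and C9-O4; they are opposite edges of the ring and have no atom in common. The remaining two ring bonds stay in place, and each changes its order: C1-C9 rises to a double bond, and O4-C3 rises to a double bond. The methyl group, the pyridine ring, the methylene double bond at C3 and the carbonyl bond at C9 are drawn alike on both sides of the arrow. With the four-membered ring gone, two molecules result: `C=[C:3]=[O:4]`, in which C3 bears the methylene and O4 as a new carbonyl oxygen, and `C[C:1](=[C:9]=O)c1ccccn1`, in which C1 bears the methyl group, the pyridine ring and a new double bond to C9.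

Gas phase, electronic energies, barriers from the reactant at its lowest located minimum; the geometries come from B3LYP-D3(BJ)/def2-SVP. This step's barrier is 49.6 kcal/mol at B3LYP/def2-SVP and 48.2 kcal/mol at B3LYP-D3(BJ)/def2-SVP: it moves by -1.4 kcal/mol. Over 42 steps of the class, computed alike, that change has a median of -1.3 kcal/mol; its middle eight tenths run from -1.9 kcal/mol to -1.0 kcal/mol: this step lies inside that span. In eight of ten or more of these steps the class's median, added to the barrier at B3LYP/def2-SVP, gave the barrier at B3LYP-D3(BJ)/def2-SVP to within 0.6 kcal/mol: on a next step of the class computed alike allow for that much. For this step too the sum came within the allowance: 48.3 kcal/mol, 0.1 kcal/mol from its barrier at B3LYP-D3(BJ)/def2-SVP; taken as it is, the barrier at B3LYP/def2-SVP misses that at B3LYP-D3(BJ)/def2-SVP by 1.4 kcal/mol; this step is itself among the 42 steps counted.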